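`Cl/[CH:2]=[CH:8]/[CH2:3][SiH3:1]`

Si1-C2 has to form and Si1-C3 has to break: those two bonds are what the drawing asks of the silyl group. The step as drawn is `Cl/[CH:2]=[CH:8]/[CH2:3][SiH3:1]>>Cl[C@@H:2]([SiH3:1])[CH:8]=[CH2:3]`. The step drawn here, read from left to right, is a 1,3-silyl shift of an allylsilane.

Read the left side carefully. The chain has three carbons in a row: C3, C8 and C2. C3 is a methylene carbon and carries the silyl group, C8 carries one hydrogen, and C2 carries the chlorine and one hydrogen. C8 and C2 share the double bond, drawn with the chlorine and C3 on opposite sides of it. On the right side the same three carbons stand in the same row, but the silyl group now sits on C2, beside the chlorine, and C3 is the methylene end of a double bond to C8. So C3-C8 rises to a double bond and C8-C2 drops to a single bond. The chain itself stays whole, the chlorine stays on C2, and the silyl group keeps its three hydrogens. C2 on the right has four different partners: chlorine, silicon, hydrogen and C8.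

Two conventions come in before any numbers. The level is B3LYP-D3(BJ)/def2-SVP in the gas phase and the energies are given in electronic energy, unless something else is named; a barrier is counted from the minimum at the reactant end of the path. Bond orders are Wiberg bond orders in the IAO basis and charges are IAO charges.

The atoms to watch are Si1, C2 and C3. In the calculation, 2% into the stretch of the path in which the bonds change, the electronic energy at B3LYP-D3(BJ)/def2-SVP in the gas phase stands at 21.6 kcal/mol above the minimum at the reactant end of the path; Si1-C2 is 2.76 Å long (bond order 0.04), Si1-C3 is 1.94 Å long (0.83).

The path has a single stage. How high does the path climb for Si1 to pass from C3 to C2? The calculation gives a 52.1 kcal/mol barrier in electronic energy above the minimum at the reactant end of the path at B3LYP-D3(BJ)/def2-SVP in the gas phase. Beside it stands a 49.9 kcal/mol barrier in electronic energy above the minimum at the reactant end of the path at ωB97M-V/def2-TZVP//B3LYP-D3(BJ)/def2-SVP in the gas phase.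

Where does the transition state lie? The transition state lies at 51% of the stretch of the path in which the bonds change. How far have the bond changes come at that saddle point? Judged by how far the bond changes have come, the transition state is central.

Now look again at Si1. What lengths and bond orders do Si1-C2 and Si1-C3 have in this part of the path? Along the computed path, 50% into the stretch of the path in which the bonds change, the electronic energy at B3LYP-D3(BJ)/def2-SVP in the gas phase stands at 52.0 kcal/mol above the minimum at the reactant end of the path; Si1-C2 is 2.32 Å long (bond order 0.25), Si1-C3 is 2.35 Å long (0.26).

At 50% of that stretch the path is not yet at its end: the energy there lies 49.5 kcal/mol above the minimum at the product end of the path. The step comes with a reaction energy of 2.5 kcal/mol in electronic energy between the minima at the two ends of the path at B3LYP-D3(BJ)/def2-SVP in the gas phase.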